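The bonds to be made and broken can be read from the labels of `Cl[C:4]#[N+:1][O-:5].FC(F)(F)[N:2]=[CH2:6]>>FC(F)(F)[N:2]1[C:4](Cl)=[N:1][O:5][CH2:6]1`. The step drawn here, read from left to right, is a 1,3-dipolar cycloaddition of a nitrile oxide to an imine. Two bonds form, C4-N2 and O5-C6, and no bond breaks as drawn. The nitrile oxide `[O-:5][N+:1]#[C:4]Cl` is a chain of three atoms, C4, N1 and O5, with a chlorine atom as the sole substituent on C4. As drawn, C4 is triple-bonded to N1, and the chain carries a formal positive charge on N1 and a formal negative charge on O5. N1 bears nothing beyond C4 and O5. The imine `[CH2:6]=[N:2]C(F)(F)F` has its double bond between N2 and C6. C6 is a methylene end with two hydrogens, and N2 bears the trifluoromethyl group. The two ends of the chain meet the two ends of the imine: C4 bonds to N2, and O5 bonds to C6. C4-N1 drops to a double bond, and N2-C6 drops to a single bond. At the saddle point the reacting atoms form a ring of five atoms. The bond from C4 to chlorine, the bonds within the trifluoromethyl group and the bonds to hydrogen are the same on both sides of the drawn reaction. The product `FC(F)(F)[N:2]1[CH2:6][O:5][N:1]=[C:4]1Cl` is a five-membered ring of N2, C4, N1, O5 and C6 that carries no formal charge. In it N2 bears the trifluoromethyl group, C4 bears chlorine and its double bond to N1, and C6 bears its two hydrogens between O5 and N2. Barriers from the separated molecules, in electronic energy, in the gas phase, on geometries optimised at B3LYP-D3(BJ)/def2-SVP. The barrier of this step: 9.3 kcal/mol at B3LYP/def2-SVP; 3.6 kcal/mol at B3LYP-D3(BJ)/def2-SVP; the move, -5.7 kcal/mol. Its class, 57 steps computed alike, has a median of -7.9 kcal/mol for that change, with eight of ten from -9.2 kcal/mol to -5.7 kcal/mol: this step lies at the upper edge of that span. What to allow for on a next step of this class computed alike: 2.2 kcal/mol around the barrier at B3LYP/def2-SVP with the class's median added, as in eight of ten or more of these steps. On this step itself 9.3 kcal/mol with the median added gives 1.4 kcal/mol, 2.2 kcal/mol from the 3.6 kcal/mol at B3LYP-D3(BJ)/def2-SVP: within that allowance; taken as it is, the barrier at B3LYP/def2-SVP misses that at B3LYP-D3(BJ)/def2-SVP by 5.7 kcal/mol; this step is itself among the 57 steps counted.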